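`CC(C)(C)/[CH:5]=[N+:3](/C)[O-:2].[CH:7]#[CH:1]>>CC(C)(C)[C@H:5]1[N:3](C)[O:2][CH:1]=[CH:7]1`

`C/[CH:5]=[N+:3](/C)[O-:2].[CH:7]#[CH:1]>>C[C@@H:5]1[N:3](C)[O:2][CH:1]=[CH:7]1`

Each of the two reactions drawn here, read from left to right, is a 1,3-dipolar cycloaddition of a nitrone to an alkyne.

In both reactions the partner of the nitrone is ethyne, with C7 triply bonded to C1, and both nitrones carry the same reacting chain of three atoms: C5 doubly bonded to N3, and N3 singly bonded to O2. N3 bears a methyl group and a formal positive charge, O2 a formal negative charge, and C5 a hydrogen. Two bonds form, C5-C7 and O2-C1, so each end of the chain is joined to one end of the alkyne. C5-N3 drops to a single bond, C7-C1 goes from a triple to a double bond, and the drawing shows no bond breaking. The one group that is changed stands on C5: the tert-butyl member has a tert-butyl group there, the methyl member a methyl group. That group sits directly on C5, an atom that gains a bond. Each product is a neutral dihydroisoxazole, a ring of five atoms in the sequence O2, N3, C5, C7, C1, with its double bond between C7 and C1, the methyl group on N3 and the changed group on C5, now a stereocentre.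

One set of geometries, from B3LYP-D3(BJ)/def2-SVP, serves both levels; all barriers here are electronic energies in the gas phase; two barriers that lie 1.0 kcal/mol or less apart count as too close to call; for either member a barrier is the height above the separated molecules. At B3LYP/def2-SVP the barrier is 18.4 kcal/mol for the tert-butyl member and 15.0 kcal/mol for the methyl member; the gap is 3.4 kcal/mol, and the lower barrier is the methyl member's. For the tert-butyl member the barrier at B3LYP-D3(BJ)/def2-SVP is 11.6 kcal/mol, for the methyl member it is 9.6 kcal/mol; the gap is 2.0 kcal/mol, and the lower barrier is the methyl member's. Between B3LYP/def2-SVP and B3LYP-D3(BJ)/def2-SVP the two barriers move by -6.8 kcal/mol (the tert-butyl member) and -5.4 kcal/mol (the methyl member): the gap (the methyl member's barrier less the tert-butyl member's) goes from -3.4 kcal/mol to -2.0 kcal/mol and so moves by 1.4 kcal/mol. With 334 pairs of 339 reactions of this class counted, the sizes of the moves have these medians: 7.4 kcal/mol for a barrier, 0.6 kcal/mol for a gap; for eight of ten gaps the move is 1.1 kcal/mol or less; where the gap is called at B3LYP/def2-SVP, in 221 pairs, the order holds at B3LYP-D3(BJ)/def2-SVP in 190, turns in 2 and is too close to call in 29; the count takes in this pair too. When a further pair of the class is taken up, what the gap is at B3LYP/def2-SVP serves as the estimate at B3LYP-D3(BJ)/def2-SVP, and eight of ten stay within 1.1 kcal/mol of that; a barrier by itself moves by 7.4 kcal/mol in the median, at least twice as far as a gap (0.6 kcal/mol); what is counted is what the change of level does to a pair's gap, not the error of either level. Worked on this pair: a move of 1.4 kcal/mol, beyond the allowance of 1.1 kcal/mol; the methyl member has the lower barrier at B3LYP/def2-SVP and at B3LYP-D3(BJ)/def2-SVP alike: the order holds.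

How often such an estimate holds was counted on some computed cases of the class; for further cases it may hold less often.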